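`C[C:3]([CH3:6])=[C:7](c1ccc(Br)cc1)[CH:4]=[O:1]`

Reading the drawing: C3 carries two methyl groups, one of them C6 with H6 among its hydrogens, and a double bond to C7. C7 carries a para-bromophenyl group and a formyl group, whose carbon is C4 and whose oxygen is O1. The alkene carbons C3 and C7 bear no hydrogen, and C4 bears one.

Reaction as drawn: `C[C:3]([CH3:6])=[C:7](c1ccc(Br)cc1)[CH:4]=[O:1]>>C[C:3](=[CH2:6])/[C:7](c1ccc(Br)cc1)=[CH:4]\[OH:1]`.

As drawn, from left to right, this step is a [1,5] sigmatropic shift of hydrogen from a methyl group, cis to the carbonyl group, to the oxygen of an enone or enal, giving a dienol.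

The reacting atoms make a chain, C6, C3, C7, C4, O1, and H6 ends up at its oxygen end. The H6-C6 bond breaks and the H6-O1 bond forms. C6-C3 rises to a double bond, C3-C7 drops to a single bond, C7-C4 rises to a double bond and C4-O1 drops to a single bond. What is new in `[CH2:6]=[C:3](C)/[C:7](=[CH:4]\[OH:1])c1ccc(Br)cc1` is a methylene end at C6 and a hydroxyl group on C4, which now stands as an alkene carbon with that hydroxyl group and its one hydrogen.

Gas phase, electronic energies, barriers from the reactant at its lowest located minimum; the geometries come from B3LYP-D3(BJ)/def2-SVP. This step's barrier is 25.6 kcal/mol at B3LYP/def2-SVP and 25.4 kcal/mol at B3LYP-D3(BJ)/def2-SVP: it moves by -0.2 kcal/mol. The median move among 225 steps of its class computed alike is -0.3 kcal/mol; eight of ten are found in the span from -0.6 kcal/mol to +0.2 kcal/mol: this step lies inside that span. In the median the class hardly moves, by -0.3 kcal/mol: what matters is the allowance; for a next step computed alike expect the barrier at B3LYP-D3(BJ)/def2-SVP within 0.5 kcal/mol of its barrier at B3LYP/def2-SVP plus the class's median: for eight of ten or more of the counted steps the allowance was enough. With no median added, this step's two barriers, 25.6 kcal/mol and 25.4 kcal/mol, are 0.2 kcal/mol apart; the sum comes to 25.3 kcal/mol with the median, 0.1 kcal/mol away: within the allowance. This step is itself among the 225 steps counted.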